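Which bonds change in `[H]/N=[CH:4]\[CH2:6][C:3](O)=[O:5]>>[H]/N=[CH:4]\[O:5][C:3](O)=[CH2:6]`, and how far apart do the barriers of this step lie when two kinds of calculation are set side by side?

Begin with the bonds that have to be made and broken: C4-O5 forms and C6-C4 breaks. The steps of its class are taken from two public data sets and computed anew: those in which the same pattern of bonds between the same elements forms, breaks and changes in order.

Now read the reactant, `[H]/N=[CH:4]\[CH2:6][C:3](=[O:5])O`, along its chain. It is an open chain of three carbons, uncharged, with no ring in it. C3 is the carbon of a carboxylic acid group: it carries a hydroxyl group and the carbonyl oxygen O5, and its third neighbour is C6. C6 is a methylene carbon with two hydrogens, joined on one side to C3 and on the other to C4. C4 is an imine carbon: it carries one hydrogen and a double bond to a nitrogen, and that nitrogen bears one hydrogen of its own.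

The imine unit, C4 with its hydrogen and its nitrogen, passes from carbon to oxygen: it leaves C6 and attaches at O5 of the same molecule. Two further bonds change in order: C6-C3 rises to a double bond and C3-O5 drops to a single bond. The double bond from C4 to nitrogen stands on both sides of the arrow, as does the hydroxyl group on C3, and no hydrogen changes its atom. At the saddle point the reacting atoms C3, C6, C4 and O5 form a ring of four atoms.

The product, `[H]/N=[CH:4]\[O:5][C:3](=[CH2:6])O`, is again an open chain, now with a methylene end at C6 and with O5 as the link between C3 and C4.

Gas phase, electronic energies, barriers from the minimum at the reactant end of the path; the geometries come from B3LYP-D3(BJ)/def2-SVP. From M06-2X/def2-TZVP to ωB97M-V/def2-TZVP this step's barrier goes from 75.0 kcal/mol to 75.1 kcal/mol: by +0.1 kcal/mol. Over 241 steps of the class, computed alike, that change has a median of -0.4 kcal/mol; its middle eight tenths run from -1.3 kcal/mol to +0.7 kcal/mol: this step lies inside that span. The class's median move, -0.4 kcal/mol, is small: what counts on a next step of this class computed alike is the allowance: the barrier at M06-2X/def2-TZVP with the median added came within 1.1 kcal/mol of the barrier at ωB97M-V/def2-TZVP in eight of ten or more of these steps. For this step the sum is 74.6 kcal/mol and the barrier at ωB97M-V/def2-TZVP 75.1 kcal/mol: 0.5 kcal/mol apart, within the allowance; without the median added the miss is 0.1 kcal/mol; this step is itself among the 241 steps counted.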